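The forecaster could see the structures, the bonds that change and what was asked, and it could see no number of the calculation. The reaction as drawn: `c1ccc2c(c1)[c:3](c(s2)C(OC)=O)[O-:7].C(=O)([CH2:4][Cl:9])NC>>c1c2c([c:3]([O:7][CH2:4]C(=O)NC)c(C(OC)=O)s2)ccc1.[Cl-:9]`. The change drawn is an SN2 attack on an alkyl halide by an aryloxide.

Reading the drawing: the substrate has a five-membered ring holding sulfur, fused to a six-membered carbon ring. O7 carries the formal negative charge and stands on ring carbon C3. The neighbouring ring carbon bears the methyl ester group. In the chloroacetamide, the methylene carbon C4 stands between Cl9 and the amide carbonyl. O7-C4 forms and C4-Cl9 breaks. In the product, O7 is an ether oxygen between C3 and C4, and Cl9 has become chloride.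

The forecaster pictured O7 attacking C4 from the back as chloride left. It reasoned that the charge of O7 would spread into the ring and onto the ester group. The forecaster thought this would make O7 less aggressive than a simple alkoxide. It judged the chloroacetamide to be activated by the neighbouring amide carbonyl. The forecaster assumed that ion-dipole attraction would place the electronic energy of the transition state below the separated partners. It reasoned that joining two molecules into one ordered structure would cost free energy and that the barrier should be positive. The forecaster expected an exergonic step, with a strong new ether bond and a stable chloride. It expected O7-C4 to remain long at the transition state and C4-Cl9 to be clearly stretched.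

For the energies, values are gas-phase free energy (low modes treated after Grimme, 1 atm and 298 K), counted from the separated molecules, unless said otherwise. OrbMol v2 (a neural network potential) gave the coordinates and energies.

Now the climb. The reactants meet a barrier of 19.5 kcal/mol. The blind guess of 10.0 kcal/mol for the barrier proved 9.5 kcal/mol too low. For the step as a whole, the calculation yields a reaction energy that comes to 13.3 kcal/mol between the separate, relaxed molecules of both sides. At this level, and counted this way, the guess of an exergonic step did not hold. The path was followed from one starting conformer.

Next, the bonds. Charges and Wiberg bond orders come from GFN2-xTB. The saddle point carries an O7-C4 bond order of 0.37 at the saddle point, with a C4-Cl9 bond order of 0.43 and a C3-O7 bond order of 1.32. On the two molecules, the substrate has given up charge at the saddle point, and the chloroacetamide has taken up charge at the saddle point.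

Turning to Cl9, the chloroacetamide shows C4-Cl9 at 1.80 Å at the reactant end of the path, and the saddle point has C4-Cl9 at 2.31 Å at the transition state. The guess of 2.17 Å for C4-Cl9 lay 0.14 Å too short. For O7, the product shows an O7-C4 distance of 1.44 Å in the path's last minimum, and the saddle point has O7-C4 of length 1.94 Å at the transition state. The guess of 1.98 Å for O7-C4 lay 0.04 Å too long. The potential was trained to match ωB97M-V with def2-TZVPD. The uphill reaction energy belongs to the gas phase, where nothing solvates the small halide ion; in a polar solvent such an alkylation as a rule runs downhill.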